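Going by `[CH2:8]=[S+:4][O-:2].C[C:3]#[C:1]C(F)F>>C[C:3]1=[C:1](C(F)F)[CH2:8][S:4][O:2]1`, the bonds to make are C8-C1 and O2-C3. C8-S4 drops to a single bond, and C1-C3 is drawn triple on the left and double on the right. In the alkyne `C[C:3]#[C:1]C(F)F`, C1 carries the difluoromethyl group and C3 carries the methyl group. The methylene end C8 of `[CH2:8]=[S+:4][O-:2]` goes onto C1, the oxygen O2 goes onto C3, and the ring that closes has five atoms: O2, C3, C1, C8 and S4.

As drawn, from left to right, this step is a 1,3-dipolar cycloaddition of a sulfine (a thiocarbonyl oxide) to an alkyne.

Before I plan anything around this step, I want one thing from the calculation: how high is the barrier? And which number do I take, given that one saddle point can be quoted in several kinds of energy? How far apart do those kinds stand, and in which direction does each one move the figure?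

Start with the plainest figure. Barriers are counted from the complex of the two partners; unless something else is named they are given in electronic energy, in the gas phase, at ωB97M-V/def2-TZVP//B3LYP-D3(BJ)/def2-SVP. On that footing the step faces a barrier of 24.2 kcal/mol in electronic energy above the complex of the two partners at ωB97M-V/def2-TZVP//B3LYP-D3(BJ)/def2-SVP in the gas phase.

Electronic energy is the bare start, and I work along the ladder from there, one kind at a time. Zero-point energy is the first rung, and here the step shows a barrier of 24.8 kcal/mol in electronic energy with zero-point energy above the complex of the two partners at ωB97M-V/def2-TZVP//B3LYP-D3(BJ)/def2-SVP in the gas phase. The next rung is enthalpy, with a barrier of 23.6 kcal/mol in enthalpy above the complex of the two partners at ωB97M-V/def2-TZVP//B3LYP-D3(BJ)/def2-SVP in the gas phase. Read as a shift, going from electronic energy to enthalpy at B3LYP-D3(BJ)/def2-SVP in the gas phase moves the barrier, counted from the complex of the two partners, by 0.6 kcal/mol, which counts as about the same.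

Free energy is the rung I care about when planning a reaction. With the harmonic treatment the calculation has a barrier of 27.8 kcal/mol in free energy (harmonic, 1 atm) above the complex of the two partners at ωB97M-V/def2-TZVP//B3LYP-D3(BJ)/def2-SVP in the gas phase. As a change from the bare figure, going from electronic energy to free energy (harmonic, 1 atm) at B3LYP-D3(BJ)/def2-SVP in the gas phase raises the barrier, counted from the complex of the two partners, by 3.6 kcal/mol. The low modes get their own treatment on the next rung, which carries a barrier of 26.6 kcal/mol in free energy (low modes after Grimme, 1 atm) above the complex of the two partners at ωB97M-V/def2-TZVP//B3LYP-D3(BJ)/def2-SVP in the gas phase. Read the same way, going from electronic energy to free energy (low modes after Grimme, 1 atm) at B3LYP-D3(BJ)/def2-SVP in the gas phase raises the barrier, counted from the complex of the two partners, by 2.4 kcal/mol.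

The standard state of a free energy says at what reference concentration each dissolved species is taken to stand. Switching that state is the last rung. The harmonic treatment then shows a barrier of 27.8 kcal/mol in free energy (harmonic, 1 M) above the complex of the two partners at ωB97M-V/def2-TZVP//B3LYP-D3(BJ)/def2-SVP in the gas phase. The low-mode treatment on the same footing shows a barrier of 26.6 kcal/mol in free energy (low modes after Grimme, 1 M) above the complex of the two partners at ωB97M-V/def2-TZVP//B3LYP-D3(BJ)/def2-SVP in the gas phase.

Now for where the step leads, once the ring has closed. The step has a reaction energy of -50.3 kcal/mol in electronic energy between the minima at the two ends of the path at ωB97M-V/def2-TZVP//B3LYP-D3(BJ)/def2-SVP in the gas phase. It also has a reaction energy of -60.1 kcal/mol in electronic energy between the minima at the two ends of the path at B3LYP-D3(BJ)/def2-SVP in the gas phase.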